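The forecaster could see the two drawn structures, the list of bonds that change, and the level and medium that were asked for; it could see no geometry of the saddle point and no energy. The reactant is `CC[O:8][CH2:4][C:1](=O)[OH:5]` and the product is `CC[O:8][C:1](=O)[CH2:4][OH:5]`. In the reactant the ethoxy oxygen O8 is bonded to the methylene carbon C4, and the hydroxyl oxygen O5 is bonded to the carboxyl carbon C1. In the product the two oxygens have changed places on the two-carbon frame. Four bonds are involved: O8-C4 breaks, C1-O5 breaks, C4-O5 forms and O8-C1 forms. The carbon-carbon bond between C1 and C4 is drawn single on both sides, and the four reacting atoms make up a ring of four at the transition state.

The forecaster pictured both oxygens bridging the two carbons at once. It reasoned that two strong carbon-oxygen bonds would have to be stretched while the new ones were still long. It argued that the bridging oxygens would be forced into acute angles. It thought that the carbonyl group on C1 would give up conjugation as O5 swung out and O8 swung in. The forecaster judged that C1 would be open to attack by O8, but it thought that C4 would have nothing to support a partial positive charge when O8 left. From these costs it expected a barrier above anything that ordinary chemistry would use.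

On the position of the transition state, the forecaster reasoned that an ester with an alcohol and an acid with an ether should be close in stability. It concluded that the saddle point should therefore be central, with each oxygen expected to be about equally shared between the two carbons. On the two bonds of O5, the forecaster thought that a planar carbonyl carbon would tolerate the bridging arrangement less well than the tetrahedral C4. It therefore expected C1-O5 to be the slightly longer of the two, with both lengths expected to be close to one another.

The geometry comes next. The reactant has an O8-C4 distance of 1.40 Å in the reactant as the data set optimised it and a C1-O5 distance of 1.37 Å. The product has a C4-O5 distance of 1.41 Å in the product as the data set optimised it and an O8-C1 distance of 1.35 Å. Between these two pictures stands the saddle point, where the calculation gives O8-C4 at 1.86 Å and C1-O5 at 2.08 Å and C4-O5 at 1.84 Å and O8-C1 at 2.11 Å at the transition state. For O5 and its two carbon partners, C4-O5 at the transition state, 1.84 Å, is shorter than C1-O5, 2.08 Å.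

How much bonding remains at these distances is a question for the bond orders: the charges are IAO charges and the bond orders are of Wiberg's kind, in the IAO basis, at B3LYP-D3(BJ)/def2-SVP on the data set's geometries. The calculation gives O8-C4 with a bond order of 0.42 at the transition state and C1-O5 with a bond order of 0.24. For the two forming bonds, the bond order of C4-O5 at the transition state, 0.47, is larger than that of O8-C1, 0.20. The oxygens are thus shared less equally than the forecaster expected: each is bonded more to C4 than to C1. On how far each bond of C1 has come: C1-O5 stands at 80% of its change in bond order at the transition state, and O8-C1 stands at 15% of its change in bond order. On the two bonds of C4: O8-C4 stands at 59% of its change in bond order, and C4-O5 stands at 46% of its change in bond order. Over the whole ring, on average the four forming and breaking bonds stand at 50% of their change in bond order. The charges on the two oxygens at the saddle point are a charge of -0.67 e on O5 and a charge of -0.56 e on O8.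

Now the energies are needed, and their convention has to be fixed: the level is B97-D3/def2-mSVP in the gas phase and the energies are given in electronic energy, unless something else is named; a barrier is counted from the reactant as the data set optimised it. Bond orders, charges and any energy named at B3LYP-D3(BJ)/def2-SVP are ours, on the geometries of the data set of Grambow, Pattanaik and Green; the energies at B97-D3/def2-mSVP are that set's own; it checked that the motion of the imaginary mode fits the bonds that change, and it reports no path followed down from the saddle point. The data set lists this step in the opposite direction: the side told here as the reactant is the one that it lists as the product, and the barrier told here is counted from the data set's own energies of the saddle point and of that side. For the height of the saddle point the calculation gives a barrier of 94.3 kcal/mol in electronic energy at B97-D3/def2-mSVP in the gas phase (above the reactant as the data set optimised it). For the two sides the calculation gives a reaction energy of -1.5 kcal/mol in electronic energy at B97-D3/def2-mSVP in the gas phase (between the two sides as the data set optimised them). For the back reaction the calculation gives a reverse barrier of 95.7 kcal/mol in electronic energy at B97-D3/def2-mSVP in the gas phase (above the product as the data set optimised it).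

The verdicts are taken item by item. On the barrier: the blind forecast of 62.0 kcal/mol for the barrier in electronic energy at B97-D3/def2-mSVP in the gas phase (above the reactant as the data set optimised it) lies 32.3 kcal/mol under the calculated value. On the position of the saddle point: the blind forecast that the transition state would be central holds: this is a central transition state. On the breaking bond of O5: the blind forecast of 2.00 Å for C1-O5 at the transition state is 0.08 Å shorter than the calculated value and counts as a hit. On the forming bond of O5: the forecast of 1.95 Å for C4-O5 is 0.11 Å longer than the calculated value and counts as a hit.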